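The bonds to be made and broken are read from the labels of `c1cc(/[CH:9]=[CH:1]\[O:2][CH2:8][C:4]#[CH:6])ccn1>>c1cc([C@H:9]([CH:6]=[C:4]=[CH2:8])[CH:1]=[O:2])ccn1`: C9-C6 has to be made and O2-C8 has to be broken. The step drawn here, read from left to right, is a propargyl Claisen-type [3,3]-sigmatropic rearrangement to an allene. The reactant is a single neutral molecule. A six-membered pyridine ring carries a two-carbon alkene at the ring carbon opposite the ring nitrogen. That alkene is the C9-C1 double bond: C9 bears the ring and one hydrogen, C1 bears one hydrogen and O2, and the ring and O2 are drawn cis across the double bond. O2 is an ether oxygen, bonded to C1 on one side and to the methylene carbon C8 on the other. C8 carries two hydrogens and is joined to C4, the inner carbon of the carbon-carbon triple bond C4-C6, and the outer carbon C6 bears one hydrogen. The reacting atoms lie along one open chain, C9, C1, O2, C8, C4, C6, and in the reactant no bond joins the two ends of that chain. At the saddle point these six reacting atoms form a ring. C9-C6 forms between the ends of the chain, and O2-C8 breaks at its middle. The other four bonds of the chain change order: C9-C1 drops to a single bond, C1-O2 rises to a double bond, C8-C4 rises to a double bond, and C4-C6 drops to a double bond. None of the bonds of the pyridine ring stands among those that change. The product holds an aldehyde, with O2 double-bonded to C1, and an allene running from C6 through C4 to a terminal methylene at C8. C9 is now a stereocentre, bearing one hydrogen, the pyridine ring, the aldehyde carbon C1 and the allene carbon C6. Both barriers count from the reactant at its lowest located minimum, at B3LYP-D3(BJ)/def2-SVP, with geometries and harmonic frequencies of that level, as an ideal gas at 298.15 K and 1 atm; in this class one molecule passes through the saddle point. A Gibbs free energy of activation adds to the electronic barrier the changes in zero-point energy, thermal enthalpy and, times minus the temperature, entropy. The barrier goes from 28.1 kcal/mol in electronic energy to 28.3 kcal/mol in free energy: by +0.2 kcal/mol. By itself the entropy term is +2.6 kcal/mol: on one molecule's way to the saddle point, translation and nearly all rotation stay as they were. Four in five of 177 counted reactions of the class show a correction from -1.4 kcal/mol to +0.5 kcal/mol, median -0.6 kcal/mol; here it lies inside that range. Taking 0.6 kcal/mol off the electronic barrier of each of these reactions gave the one in free energy to within 1.1 kcal/mol in at least four cases in five: the margin to keep. Here: 28.1 kcal/mol less 0.6 kcal/mol leaves 27.5 kcal/mol, against 28.3 kcal/mol computed: 0.8 kcal/mol apart, inside the margin.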